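`O=c1o[cH:2][cH:1][cH:6][c:4]1C(F)(F)F.CO[C:3]#[C:9]C>>CO[C:3]1=[C:9](C)[C@@H:2]2OC(=O)[C@@:4]1(C(F)(F)F)[CH:6]=[CH:1]2`

`O=c1o[cH:2][cH:1][cH:6][c:4]1C(F)(F)F.CS[C:3]#[C:9]C>>CS[C:3]1=[C:9](C)[C@@H:2]2OC(=O)[C@@:4]1(C(F)(F)F)[CH:6]=[CH:1]2`

The two reactions drawn here belong to one class: read from left to right, each is a Diels-Alder reaction of a 2-pyrone with an alkyne.

One group separates the two drawings: the methoxy member carries a methoxy group on C3 of the alkyne, and the methylthio member carries a methylthio group on that atom. The atom bonded to C3 is oxygen in the methoxy member and sulfur in the methylthio member, and a methyl group completes each. Everything else is shared. The partner in both reactions is one pyrone, a six-membered ring that holds a ring oxygen and a carbonyl carbon, with a trifluoromethyl group on the ring atom next to that carbonyl carbon. That ring atom is C4. Around the ring from C4 run C6, C1 and C2, and C2 is bonded to the ring oxygen. The alkyne has C3 and C9 as its triple-bonded carbons, and C9 bears a methyl group.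

Two bonds form, C4-C3 and C2-C9, and no bond breaks as drawn. The changed group therefore sits directly on a reacting atom, and the new C4-C3 bond joins that atom to the carbon bearing the trifluoromethyl group. Within the pyrone, C4-C6 and C1-C2 drop to single bonds and C6-C1 rises to a double bond. C3-C9 is a triple bond in the alkyne and a double bond in the product. Each product is a bridged bicyclic lactone with C2 and C4 as bridgeheads, linked through the ring oxygen and carbonyl carbon, through C1 and C6, and through C9 and C3.

The geometries come from the gas phase for both media; which barrier is the lower is said only for gaps over 1.0 kcal/mol; the kind of energy and the level stay the same throughout: electronic energy, at B3LYP-D3(BJ)/def2-SVP; the two barriers have one kind of zero: the separated molecules. In the gas phase one finds a barrier of 15.3 kcal/mol for the methoxy member and of 16.3 kcal/mol for the methylthio member; at 1.0 kcal/mol apart the two are too close to call. In a conductor-like polarizable continuum model of toluene, the methoxy member has a barrier of 15.8 kcal/mol and the methylthio member one of 16.9 kcal/mol; between the two lies a gap of 1.1 kcal/mol, the methoxy member being the lower. Between the gas phase and the conductor-like model of toluene the two barriers move by +0.5 kcal/mol (the methoxy member) and +0.6 kcal/mol (the methylthio member); taken as the methylthio member's barrier less the methoxy member's, the gap is +1.0 kcal/mol in the gas phase and +1.1 kcal/mol in the conductor-like model of toluene, a move of 0.1 kcal/mol. Among 533 counted pairs that 315 reactions of the class form, the same change of medium moves a barrier by 0.7 kcal/mol in the median and a pair's gap by 0.2 kcal/mol, sizes without sign; eight of ten gaps move by 0.5 kcal/mol or less; 344 of the pairs have a gap that is called in the gas phase: in the conductor-like model of toluene the order is kept in 320 of these, turned round in none and too close to call in 24; the count holds this pair too. As for a further pair of this class, the gap in the gas phase carries over to the conductor-like model of toluene as it is, within 0.5 kcal/mol in eight cases of ten; a barrier by itself moves by 0.7 kcal/mol in the median, at least twice as far as a gap (0.2 kcal/mol); what is counted is how the change of medium carries through a pair, not the error of the continuum model. This pair's gap moves by 0.1 kcal/mol, within the 0.5 kcal/mol that eight of ten keep; the order of the two is too close to call in the gas phase and called in the conductor-like model of toluene, with the methoxy member the lower.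

How often such an estimate holds was counted on some computed cases of the class; for further cases it may hold less often.

Outside that comparison, on the same geometries, the more reliable ωB97M-V/def2-TZVP gives gas-phase barriers of 21.3 kcal/mol for the methoxy member and 23.9 kcal/mol for the methylthio member. By those values the methoxy member has the lower barrier.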